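Which bonds change when these two molecules meet, and how high is the barrier of that step?

Let us begin with what sits on the reacting atoms in `C[C:5](C)=[S+:2][O-:7].CC[C:9]#[C:4]C(=O)OC>>CC[C:9]1=[C:4](C(=O)OC)[C:5](C)(C)[S:2][O:7]1`. On the left stands a chain of three atoms: C5, S2 and O7. C5 carries two methyl groups and has a double bond to S2. S2 bears a formal plus charge and has a single bond to O7, and O7 bears a formal minus charge and has no other bond. The second partner has a triple bond between C4 and C9. C4 carries the methyl ester group, attached through its carbonyl carbon, and C9 carries an ethyl group. Neither carbon of that triple bond has a hydrogen on it.

Now read the right-hand side. The two ends of the chain are each joined to a carbon of the former triple bond: C5 to C4, the carbon with the ester group, and O7 to C9, the carbon with the ethyl group. So C5-C4 and O7-C9 form in the same step, and a ring of five atoms closes: C9, C4, C5, S2, O7. C5-S2 drops to a single bond, which leaves C5 with four single bonds, to its two methyl groups, to C4 and to S2. C4-C9 drops to a double bond, and the ester and ethyl groups remain on their carbons. The formal charges on S2 and O7 are gone from the drawing, and S2 stands in the ring between C5 and O7.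

At the saddle point the reacting atoms form a ring of five atoms. What remains to ask is how high that saddle point stands.

Each number in a solvent rests on single points at the gas-phase geometries, in electronic energy at B3LYP-D3(BJ)/def2-SVP, and is set against the gas phase; the barrier is counted from the complex of the two partners; up to 0.5 kcal/mol counts as about the same.

The calculation finds for this step a barrier of 19.7 kcal/mol in the gas phase.

With the conductor-like model, acetonitrile raises the barrier by 0.2 kcal/mol; toluene raises it by 0.1 kcal/mol: both count as about the same as in the gas phase.

With SMD, acetonitrile leaves the barrier unchanged to the tenth of a kcal/mol; toluene raises it by 0.1 kcal/mol: both count as about the same as in the gas phase.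

The conductor-like model and SMD lie within 0.5 kcal/mol of each other in the barrier, for each solvent.

By charge is meant the IAO charge.

The labelled atoms are C5, S2 and O7 of the three-atom chain and C4 and C9 of the triple bond as drawn: C5-C4 and O7-C9 form, C5-S2 drops to a single bond, and C4-C9 drops to a double bond.

Signs aside, the labelled atoms bear 0.31 e less charge at the transition state than at the reactant end of the path.

In every 100 steps computed alike whose labelled atoms bear over 0.10 e less charge, signs aside, at the transition state, acetonitrile in the conductor-like model lowers the barrier in 31, raises it in 33 and leaves it about the same in 36: this step belongs to the 36 with about the same barrier; in SMD acetonitrile leaves this step's barrier about the same.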